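Look at which groups sit on the reacting atoms in `N#CC[N:9]=[N+:4]=[N-:5].C[C:6](C1CCC1)=[CH2:8]>>C[C@:6]1(C2CCC2)[N:5]=[N:4][N:9](CC#N)[CH2:8]1`. On the left stands the chain N9, N4, N5. N4 carries the formal positive charge, N5 the formal negative one, and N9 bears a methylene group with a cyano group on it. The other molecule has a carbon-carbon double bond between C6 and C8. C6 carries a methyl group and a cyclobutyl ring, while C8 is a methylene end with only hydrogens on it. So the two ends of that double bond look different.

What has to change? Read the right-hand side. N9-C8 forms and N5-C6 forms, which makes two new bonds. N9-N4 drops to a single bond, and so does C8-C6. The new ring holds five atoms: C6, N5, N4, N9 and C8. C6 now has four different neighbours: the methyl group, the cyclobutyl ring, N5 and C8.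

As drawn, from left to right, this step is a 1,3-dipolar cycloaddition of an azide to an alkene.

So what do you want to know? How high is the barrier of this step? From what point do you count it? And what happens to the number when you change the method on the same structures?

You need a convention now: unless something else is named, an energy here is an electronic energy at ωB97M-V/def2-TZVP on geometries from B3LYP-D3(BJ)/def2-SVP in the gas phase and a barrier is counted from the separated molecules. How high is it, then? The calculation finds an 18.9 kcal/mol barrier above the separated molecules, in electronic energy at ωB97M-V/def2-TZVP//B3LYP-D3(BJ)/def2-SVP in the gas phase.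

Where else can the count start? The two molecules also form a complex, a minimum at the reactant end of the path. Start from that complex and you get a 24.1 kcal/mol barrier above the complex of the two partners, in electronic energy at ωB97M-V/def2-TZVP//B3LYP-D3(BJ)/def2-SVP in the gas phase. You are looking at one saddle point and two zeros.

How far apart do those zeros lie? Counted from the complex of the two partners the barrier in electronic energy at B3LYP-D3(BJ)/def2-SVP in the gas phase is 7.9 kcal/mol higher than counted from the separated molecules. One caution: in a basis of this size each partner borrows the other's basis functions once the two are close, which lowers the complex and the transition state by a few kcal/mol against the separated molecules (basis-set superposition).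

Now for your third question. What happens when you leave the geometries alone and swap the method? One set of structures, the saddle point and the minima on both sides as optimised at B3LYP-D3(BJ)/def2-SVP, gives a barrier in electronic energy above the separated molecules in the gas phase of 12.2 kcal/mol at B3LYP-D3(BJ)/def2-SVP, 10.7 kcal/mol at B3LYP-D3(BJ)/6-31G(d), 12.6 kcal/mol at PBE0-D3(BJ)/def2-SVP, 16.6 kcal/mol at ωB97X-D/def2-SVP and 18.9 kcal/mol at ωB97M-V/def2-TZVP.

Take each one in turn against the level that made the geometries. Start with the basis set: from B3LYP-D3(BJ)/def2-SVP to B3LYP-D3(BJ)/6-31G(d)//B3LYP-D3(BJ)/def2-SVP the barrier, counted from the separated molecules, falls by 1.5 kcal/mol; both barriers are in electronic energy in the gas phase. Then a second functional: from B3LYP-D3(BJ)/def2-SVP to PBE0-D3(BJ)/def2-SVP//B3LYP-D3(BJ)/def2-SVP the barrier, counted from the separated molecules, moves by 0.4 kcal/mol: the two values count as about the same; both barriers are in electronic energy in the gas phase. Then a third: from B3LYP-D3(BJ)/def2-SVP to ωB97X-D/def2-SVP//B3LYP-D3(BJ)/def2-SVP the barrier, counted from the separated molecules, rises by 4.4 kcal/mol; both barriers are in electronic energy in the gas phase.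

And where does the step lead? The path shows a -24.9 kcal/mol reaction energy between the minima at the two ends of the path, in electronic energy at B3LYP-D3(BJ)/def2-SVP in the gas phase. The path ends with a -30.4 kcal/mol reaction energy between the minima at the two ends of the path, in electronic energy at ωB97M-V/def2-TZVP//B3LYP-D3(BJ)/def2-SVP in the gas phase.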